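Which bonds have to be made and which broken in `CC(=O)Oc1cc[c:9]([N:7]=[N+:2]=[N-:5])[n:1]c1>>CC(=O)Oc1cc[c:9]2[n:7][n:2][n:5][n:1]2c1`? As drawn, from left to right, this step is an azide-tetrazole ring closure. One new bond has to form, N1-N5, and every connection of the reactant is still there in the product as drawn. What do you start from? The reactant is a pyridine with two substituents: an azide chain on C9, the ring carbon bonded to the ring nitrogen N1, and an acetate ester bound through its oxygen to the ring carbon directly across from C9. Now walk along the chain: C9 carries N7, N7 carries N2, and N2 carries the end atom N5. N2 has a formal plus charge and N5 a formal minus charge. Where does N5 find its partner? C9 and N1 are bonded to each other, so joining N5 to N1 closes a ring. And what do you end with? The product is a fused bicycle: a five-membered ring of C9, N7, N2, N5 and N1, with four nitrogens and one carbon, shares the C9-N1 bond with the six-membered ring. N1 now has three bonded neighbours, N5 has two, and the drawing carries no formal charges. C9-N7 gains double-bond character. Both levels are run on one set of geometries, from B3LYP-D3(BJ)/def2-SVP; reaction energies are differences between the reactant and the product, each at its lowest located minimum; electronic energies in the gas phase are used throughout. For this step the calculation gives a reaction energy of 1.3 kcal/mol at B3LYP-D3(BJ)/def2-SVP and of -3.6 kcal/mol at ωB97M-V/def2-TZVP: the reaction energy shifts by -4.9 kcal/mol; the reaction energy's sign turns between the two levels. For this class (401 counted steps), the shift has a median of -5.7 kcal/mol, eight of ten from -6.2 kcal/mol to -5.1 kcal/mol; among those counted, this step lies over that span. For a further step of this class, the reaction energy at ωB97M-V/def2-TZVP is estimated as the one at B3LYP-D3(BJ)/def2-SVP less 5.7 kcal/mol, usually to within 0.6 kcal/mol, as far as that span reaches from the median; that margin is on the change of level alone. Worked on this step, 1.3 kcal/mol less 5.7 kcal/mol makes -4.4 kcal/mol; the value computed at ωB97M-V/def2-TZVP is -3.6 kcal/mol, a gap of 0.8 kcal/mol, outside the margin.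

How often such an estimate holds was counted on some computed cases of the class; for further cases it may hold less often.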